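What has to be known first is what stands on the page: `CC(C)C[C:5](/[CH:8]=[N:4]/C)=[N+:1]=[N-:7]>>CC(C)C[c:5]1[cH:8][n:4](C)[n:7][n:1]1`. At first sight the forecaster thought that the two nitrogen ends of the chain had their lone pairs already in place. As drawn, from left to right, this step is a ring closure of an alpha-diazoimine to a 1,2,3-triazole.

Which atoms are involved? N7 is the terminal nitrogen of the diazo group and N1 is its central nitrogen. N1 is bonded to C5, which bears the isobutyl group. C5 is bonded to C8, which carries one hydrogen, and C8 is double-bonded to N4, which bears the methyl group. One bond is drawn as forming, N4-N7. The drawn product is a five-membered ring of three nitrogens and two carbons.

What can be said from the drawings alone about the climb to that ring? What would the closure have to pay for? The forecaster reasoned that conjugation would hold the chain close to flat. It expected the closure to need little reorganisation beyond turning the imine and bending the diazo group toward N4.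

What would the groups on the chain contribute? The forecaster argued that the methyl group would make N4 a better nucleophilic partner for the terminal diazo nitrogen. The isobutyl group should act as a simple alkyl donor at the diazo carbon and should add no penalty for the forming ring.

And what would push the closure along? The forecaster judged the driving force to be large because a charge-separated diazo compound would give way to a triazole. It inferred a product lying far below the reactant. The forecaster concluded that the transition state would be early and would look much like the reactant. A closure this easy should have a low barrier. An early transition state should also mean a long contact between N4 and N7, one well above the final single-bond length.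

Three questions now stand open: how high the barrier is, how long N4-N7 is at the saddle point, and where on the path that saddle point lies. Before any energy can mean something, its reference has to be fixed: barriers are counted from the minimum at the reactant end of the path; unless something else is named they are given in enthalpy, in the gas phase, at ωB97M-V/def2-TZVP//B3LYP-D3(BJ)/def2-SVP.

What lies at the far end of the path? Between the two ends the calculation gives a reaction energy in enthalpy between the minima at the two ends of the path at ωB97M-V/def2-TZVP//B3LYP-D3(BJ)/def2-SVP in the gas phase that comes to -27.2 kcal/mol. How many stages lie on the way there? The path has a single stage.

Does a surrounding continuum move the height of the saddle point? Going from the gas phase to the SMD (solvation model based on density) continuum model of acetonitrile at B3LYP-D3(BJ)/def2-SVP, in electronic energy, moves the barrier, counted from the reactant at its lowest located minimum, by 0.7 kcal/mol, which counts as about the same. Going from the gas phase to the SMD (solvation model based on density) continuum model of toluene at B3LYP-D3(BJ)/def2-SVP, in electronic energy, moves the barrier, counted from the reactant at its lowest located minimum, by 0.6 kcal/mol, which counts as about the same.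

How far can a single method be trusted for the height itself? Several methods have to be set side by side to answer that. Keeping the structures of the saddle point and of the minima on both sides as B3LYP-D3(BJ)/def2-SVP gave them, the barrier in enthalpy above the minimum at the reactant end of the path in the gas phase is 7.0 kcal/mol at B3LYP-D3(BJ)/def2-SVP, 8.3 kcal/mol at B3LYP-D3(BJ)/def2-TZVP, 9.1 kcal/mol at ωB97X-D/6-311+G(d,p), 8.1 kcal/mol at ωB97X-D/def2-SVP and 8.9 kcal/mol at ωB97M-V/def2-TZVP. The blind forecast of 13.0 kcal/mol for the barrier in enthalpy above the minimum at the reactant end of the path at ωB97M-V/def2-TZVP//B3LYP-D3(BJ)/def2-SVP in the gas phase was 4.1 kcal/mol too high.

Next comes the distance, and a distance needs a yardstick. The product end supplies one, with N4-N7 at 1.34 Å at the product end of the path. The optimised saddle point has N4-N7 at 2.27 Å at the transition state. The forecast of 2.10 Å for N4-N7 was 0.17 Å too short.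

Where on the path does that saddle point lie? A second measure is needed for this question: by bond order is meant the Wiberg bond order in the IAO basis, by charge the IAO charge, at B3LYP-D3(BJ)/def2-SVP. The new bond shows a bond order of 0.32 for N4-N7 at the transition state. Along the chain stand a bond order of 1.18 for C8-C5, a bond order of 1.73 for N4-C8 and a bond order of 2.19 for N1-N7. N4-N7 has made 21% of its change in bond order. The blind forecast that the transition state would be early holds: the transition state is early.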